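`C[Si-:9](C)[S@@H+:3]CCc1ccccc1Cl`

Look first at the two reacting atoms, Si9 and S3. Si9 carries two methyl groups, and S3 carries a hydrogen, H3, along with a chain that leads away to a chlorinated benzene ring. Here is the step as you have it on the board: `C[Si-:9](C)[S@@H+:3]CCc1ccccc1Cl>>C[SiH:9](C)[S:3]CCc1ccccc1Cl`. The step drawn here, read from left to right, is a shift of a hydrogen from sulfur to silicon in the Lewis adduct of a silylene with a single thiol molecule, the second half of the insertion into the S-H bond, computed in the gas phase.

What is the molecule on the left? It is an adduct with formal charges on neighbouring atoms: a minus on Si9, whose three neighbours are the two methyl carbons and S3, and a plus on S3, whose three neighbours are Si9, H3 and a methylene carbon of the chain. What lies along that chain? You count two methylene groups and then a six-membered benzene ring, with the chlorine on the ring carbon next to the one that bears the chain. And the molecule on the right? It is a neutral silane with both formal charges gone: Si9 has four neighbours, the two methyl carbons, the former H3 and S3, and S3 has two, Si9 and the methylene carbon. Which bonds differ between the two sides? Si9-H3 is the new bond on the product side, and S3-H3 is gone.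

One set of geometries, optimised at B3LYP-D3(BJ)/def2-SVP, serves both levels; by reaction energy is meant the difference between the reactant and the product, each at its lowest located minimum; the comparison is of electronic energies in the gas phase. At B3LYP-D3(BJ)/def2-SVP this step's reaction energy is -54.0 kcal/mol; at ωB97M-V/def2-TZVP it is -55.6 kcal/mol: the reaction energy shifts by -1.6 kcal/mol. Within the class, over 141 counted steps, the median shift is -1.7 kcal/mol, with eight of ten between -2.5 kcal/mol and -0.9 kcal/mol; among those counted, this step lies inside that span. With a further step of this class in hand, the estimate of the reaction energy at ωB97M-V/def2-TZVP is the value at B3LYP-D3(BJ)/def2-SVP less 1.7 kcal/mol, give or take 0.8 kcal/mol (how far that span reaches from its median); such a margin covers the move from one level to the other and says nothing of the error left at the second. Worked on this step, -54.0 kcal/mol less 1.7 kcal/mol makes -55.7 kcal/mol; the calculation at ωB97M-V/def2-TZVP has -55.6 kcal/mol; the difference, 0.1 kcal/mol, is inside the margin; without the median shift the two values lie 1.6 kcal/mol apart.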